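`COC[C:3]1=[CH:4][C:5](=O)[C@H:9]1[Si](C)(C)C>>COC/[C:3]([CH:4]=[C:5]=O)=[CH:9]/[Si](C)(C)C`

`CC(=O)[C:3]1=[CH:4][C:5](=O)[C@@H:9]1[Si](C)(C)C>>CC(=O)/[C:3]([CH:4]=[C:5]=O)=[CH:9]/[Si](C)(C)C`

The two reactions shown share their class: either one, taken from left to right as drawn, is an electrocyclic ring opening of a cyclobutenone to a vinylketene.

Both reactions start from the same four-membered ring of C3, C4, C5 and C9 on the left-hand side: C3 and C4 are joined by the ring's double bond, C5 carries the carbonyl oxygen, and C9 carries one hydrogen and the trimethylsilyl group. On the right-hand side of each reaction stands an open chain that has no ring. In both, C5-C9 breaks, and the four carbons then form a chain in the order C5, C4, C3, C9. C5-C4 rises to a double bond, which places C5 between C4 and the oxygen as the central carbon of the ketene unit. C3-C9 rises to a double bond, and C4-C3 drops to a single bond. The one group that is changed stands on C3: methoxymethyl, bound through its methylene carbon, in the methoxymethyl member, and acetyl, bound through its carbonyl carbon, in the acetyl member. On each side of both reactions this group sits directly on C3, an atom whose bonds change. On the left-hand side C3 is a ring atom next to C9, and on the right-hand side it is the chain atom that links C4 and C9.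

A difference of 1.0 kcal/mol or less is too close to call; above that, the lower reaction energy is the more negative or less positive one; gas phase and electronic energy are common to the four reaction energies; right-hand side less left-hand side, taken between the reactant and the product, each at its lowest located minimum: that is either member's reaction energy; the four numbers rest on the structures optimised at B3LYP-D3(BJ)/def2-SVP.

The reaction energies at B3LYP/def2-SVP are -4.7 kcal/mol (the methoxymethyl member) and -3.6 kcal/mol (the acetyl member); the methoxymethyl member's reaction energy is the lower of the two, by 1.1 kcal/mol.

At B3LYP-D3(BJ)/def2-SVP the methoxymethyl member shows a reaction energy of -3.9 kcal/mol, the acetyl member one of -3.8 kcal/mol: too close to call, the difference being 0.1 kcal/mol.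

The difference, the acetyl member's reaction energy less the methoxymethyl member's, is what a formal exchange would cost or give: the acetyl member's reaction forwards together with the methoxymethyl member's backwards.

On going from B3LYP/def2-SVP to B3LYP-D3(BJ)/def2-SVP the reaction energy of the methoxymethyl member shifts by +0.8 kcal/mol, the one of the acetyl member by -0.2 kcal/mol; with its sign, the difference is +1.1 kcal/mol before and +0.1 kcal/mol after the change, 1.0 kcal/mol apart.

For 350 pairs from 307 reactions of the class, a reaction energy shifts by 0.6 kcal/mol in the median, a difference by 0.4 kcal/mol (sizes only); eight in ten differences change by 0.8 kcal/mol at most; ranking is possible at B3LYP/def2-SVP for 253 pairs: at B3LYP-D3(BJ)/def2-SVP the ranking comes out the same in 238, opposite in none, too close to call in 15; this pair is part of that count.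

Looking ahead to the next pair of this class, the difference at B3LYP-D3(BJ)/def2-SVP can be put equal to the one at B3LYP/def2-SVP, a rule that is off by 0.8 kcal/mol or less eight times out of ten; in 238 of the 253 ranked pairs the lower member stays the same; single reaction energies are shifted more, but less than twice as much: 0.6 kcal/mol against 0.4 kcal/mol in the median; the 0.8 kcal/mol reflects how the differences scatter, not how accurate either level is.

Held against that rule, this pair's difference changes by 1.0 kcal/mol, outside the rule's 0.8 kcal/mol; at B3LYP/def2-SVP the lower reaction energy belongs to the methoxymethyl member; at B3LYP-D3(BJ)/def2-SVP the call is too close.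

How often such an estimate holds was counted on some computed cases of the class; for further cases it may hold less often.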